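`CC(C)/[CH:8]=[S+:6]/[O-:2].C/[CH:1]=[CH:9]/OC(F)(F)F`

Five atoms make up the ring in which the bonds change: C8, S6, O2, C9 and C1. Written out with these labels, the reaction is `CC(C)/[CH:8]=[S+:6]/[O-:2].C/[CH:1]=[CH:9]/OC(F)(F)F>>CC(C)[C@@H:8]1[S:6][O:2][C@@H:9](OC(F)(F)F)[C@@H:1]1C`. As drawn, from left to right, this step is a 1,3-dipolar cycloaddition of a sulfine (a thiocarbonyl oxide) to an alkene.

Take the two partners in turn. The sulfine `CC(C)/[CH:8]=[S+:6]/[O-:2]` holds a short chain of three atoms: C8 carries the isopropyl group and one hydrogen and is double-bonded to S6, S6 bears a formal plus charge, and O2, joined to S6, bears a formal minus charge. The alkene `C/[CH:1]=[CH:9]/OC(F)(F)F` has its double bond between C1 and C9; C1 carries a methyl group, and C9 carries the trifluoromethoxy group through its oxygen. The product `CC(C)[C@@H:8]1[S:6][O:2][C@@H:9](OC(F)(F)F)[C@@H:1]1C` is a neutral five-membered ring with sulfur and oxygen side by side. Walk round it from S6 and you meet O2, then C9 with the trifluoromethoxy group, then C1 with the methyl group, then C8 with the isopropyl group, and so back to S6.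

The bookkeeping is short. Two bonds form, C8-C1 and O2-C9. Each new bond joins an end of the sulfine's chain, C8 or O2, to an end of the alkene's double bond, C1 or C9. C8-S6 drops to a single bond. C1-C9 drops to a single bond. In the product as drawn, C8, C9 and C1 are each stereocentres. The transition state on this path is the endo one, with the methyl group as the reference group.

Two things are open for anyone planning this step: where the highest point lies and how high it stands. First, the ground rules: the level is B3LYP-D3(BJ)/def2-SVP in the gas phase and the energies are given in electronic energy, unless something else is named; a barrier is counted from the complex of the two partners. The charges are IAO charges and the bond orders are of Wiberg's kind, in the IAO basis.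

The atoms to watch are C8 and C1 on one side and O2 and C9 on the other. At 2% of the stretch of the path in which the bonds change the electronic energy at B3LYP-D3(BJ)/def2-SVP in the gas phase is 9.2 kcal/mol above the complex of the two partners, with C8-C1 at 2.68 Å (bond order 0.06), O2-C9 at 2.57 Å (0.06). The path has a single stage.

Where does the transition state lie? The transition state comes at 43% of the stretch of the path in which the bonds change. Judged by how far the bond changes have come, the transition state is early.

How high does it stand? The calculation finds a barrier in electronic energy above the complex of the two partners at B3LYP-D3(BJ)/def2-SVP in the gas phase that comes to 17.4 kcal/mol. Beside it stands a barrier in electronic energy above the complex of the two partners at ωB97M-V/def2-TZVP//B3LYP-D3(BJ)/def2-SVP in the gas phase that comes to 24.3 kcal/mol.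

Then go back to C8-C1 and O2-C9, the two new bonds. At 50% of the stretch of the path in which the bonds change the electronic energy at B3LYP-D3(BJ)/def2-SVP in the gas phase is 16.7 kcal/mol above the complex of the two partners, with C8-C1 at 2.08 Å (bond order 0.53), O2-C9 at 2.12 Å (0.38).

The point at 50% of that stretch is not the path's end: its energy stands 54.0 kcal/mol above the minimum at the product end of the path. The calculation gives a reaction energy of -37.3 kcal/mol in electronic energy between the minima at the two ends of the path at B3LYP-D3(BJ)/def2-SVP in the gas phase. A basis as small as def2-SVP describes oxidised sulfur poorly. This step's reaction energy is better taken from ωB97M-V/def2-TZVP, which on the same geometries gives -32.6 kcal/mol.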